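Notes to self on this methyl shift, read off `CC(C)(C)[N@@+:2]1([CH3:8])N[CH-:7]1>>CC(C)(C)[N:2]1N[CH:7]1[CH3:8]`.

The reactant `CC(C)(C)[N@+:2]1([CH3:8])[CH-:7]N1` is a three-membered ring made of N2, C7 and a second nitrogen that carries a hydrogen. N2 bears a formal positive charge and has four substituents: the tert-butyl group, the methyl carbon C8, and its two ring neighbours. C7 sits right next to N2 in the ring, carries one hydrogen and a formal negative charge. So plus and minus are drawn on adjacent ring atoms. In the product `[CH3:8][CH:7]1N[N:2]1C(C)(C)C` the same ring is there, the tert-butyl group sits on N2 as it did, and the formal charges are gone.

What has to change? Two bonds only. C8-N2 breaks and C7-C8 forms. The ring bond between N2 and C7 is drawn the same on both sides, so the three reacting atoms N2, C7 and C8 form a three-membered ring at the transition state.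

What would one expect without any numbers? The forecaster reasoned that the reactant should lie high in energy because of its charge separation in a small ring. It thought that the product would remove the charge separation and should lie low. The forecaster judged methyl to be a poor migrating group, since it would have no pi system to spread electrons. The forecaster concluded that the high-lying reactant should nevertheless keep the climb moderate. For the geometry, the forecaster pictured C8 bridging the ring bond, and it expected the breaking bond to be stretched while the forming bond would be somewhat longer. The forecaster assumed that the breaking bond would have given up much of its bond order while the forming bond would only have begun to pick some up.

Now the saddle point itself. The calculation gives lengths of 2.07 Å for C7-C8 and 1.88 Å for C8-N2 at the transition state. On the forming bond: the forecast of 2.15 Å for C7-C8 is 0.08 Å longer than the calculated value and counts as a hit. On the breaking bond: the forecast of 2.00 Å for C8-N2 is 0.12 Å longer than the calculated value and counts as a hit.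

How far has each bond come? A word on definitions for later: the bond orders are of Wiberg's kind, in the IAO basis and the charges are IAO charges, at B3LYP-D3(BJ)/def2-SVP on the data set's geometries. The calculation gives C7-C8 with a bond order of 0.44 at the transition state and C8-N2 with a bond order of 0.46. As shares of the change: C7-C8 has made 42% of its change in bond order, and C8-N2 has made 53% of its change in bond order. On the two changing bonds: the blind forecast that C8-N2 would be further along than C7-C8 at the transition state has the numbers leaning in its favour: they put C8-N2 ahead, though not by enough on every measure for a firm call. On where the saddle point stands between the two sides: the saddle point is central.

Where does the charge sit at that geometry? The calculation puts -0.26 e on C7 at the transition state, -0.23 e on C8 and -0.10 e on N2.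

Then the energies. Convention for everything below: the level is B3LYP-D3/TZVP in the gas phase and the energies are given in electronic energy, unless something else is named; a barrier is counted from the reactant as the data set optimised it on its own. The saddle point and the energies, at B3LYP-D3/TZVP, come from the RGD1 data set, which assigned the saddle point to this reaction with a trained classifier and reports no path followed from it at a DFT level; ours, on the data set's geometries, are the bond orders and charges, at B3LYP-D3(BJ)/def2-SVP.

How high is the climb? The calculation gives a barrier in electronic energy at B3LYP-D3/TZVP in the gas phase (above the reactant as the data set optimised it on its own) that comes to 58.5 kcal/mol. On the barrier: the blind forecast of 24.0 kcal/mol for the barrier in electronic energy at B3LYP-D3/TZVP in the gas phase (above the reactant as the data set optimised it on its own) lies 34.5 kcal/mol under the calculated value.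

How do the two sides compare? The calculation gives a -55.3 kcal/mol reaction energy in electronic energy at B3LYP-D3/TZVP in the gas phase (between the molecules of the two sides, each as the data set optimised it on its own). For the way back, the calculation gives a 113.8 kcal/mol reverse barrier in electronic energy at B3LYP-D3/TZVP in the gas phase (above the product as the data set optimised it on its own).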